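Two reactions are drawn, the methyl member: `CC(=O)Oc1ccc([C:2]#[N+:3][S-:4])cc1.C[CH:9]=[CH2:8]>>CC(=O)Oc1ccc([C:2]2=[N:3][S:4][C@@H:9](C)[CH2:8]2)cc1`, and the methoxy member: `CC(=O)Oc1ccc([C:2]#[N+:3][S-:4])cc1.CO[CH:9]=[CH2:8]>>CO[C@H:9]1[S:4][N:3]=[C:2](c2ccc(OC(C)=O)cc2)[CH2:8]1`.

The two reactions shown share their class: either one, taken from left to right as drawn, is a 1,3-dipolar cycloaddition of a nitrile sulfide to an alkene.

Both members start from the same nitrile sulfide, a chain of C2, N3 and S4 in which C2 is triply bonded to N3 and N3 singly bonded to S4, with a formal positive charge on N3 and a formal negative charge on S4. C2 carries a benzene ring, and para to C2 that ring bears an acetate ester through its oxygen. The second molecule on the left-hand side is an alkene with the double bond C8-C9, in which C8 is a terminal methylene carbon. The right-hand side of each reaction is one molecule, with a five-membered ring of C2, N3, S4, C9 and C8. Two bonds are new: C2-C8 forms between the nitrile carbon and the methylene end, and S4-C9 forms between sulfur and the substituted alkene carbon. C2-N3, triple on the left-hand side, is double on the right-hand side; C8-C9 drops to a single bond; the formal charges on N3 and S4 are gone. No pair of atoms bonded on the left-hand side stands unbonded on the right-hand side. The one group that is changed stands on C9: a methyl group in the methyl member, and a methoxy group, joined through its oxygen, in the methoxy member. On the left-hand side it sits on the alkene carbon C9, and on the right-hand side on the same atom, now a ring carbon bonded to S4 and C8. On each side it stands directly on an atom whose bonds change.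

Two reaction energies within 1.0 kcal/mol of each other are too close to call; otherwise the more negative one is named as the lower; neither the kind of energy nor the medium changes: each number is an electronic reaction energy in the gas phase; at neither level is a structure relaxed again: reactants and products stand as optimised at B3LYP-D3(BJ)/def2-SVP; a reaction energy is, for both members, the difference between the separate, relaxed molecules of the two sides, left-hand side subtracted from right-hand side.

At B3LYP-D3(BJ)/def2-SVP, -45.2 kcal/mol is computed as the reaction energy of the methyl member, -42.6 kcal/mol as that of the methoxy member; the two differ by 2.6 kcal/mol, with the methyl member the lower.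

Taken at ωB97M-V/def2-TZVP, the reaction energy is -52.7 kcal/mol in the methyl member's case and -50.6 kcal/mol in the methoxy member's: a difference of 2.1 kcal/mol, and the methyl member lies lower.

Run the methoxy member's reaction forwards and the methyl member's backwards, on paper: the energy of that exchange is the methoxy member's reaction energy less the methyl member's.

From B3LYP-D3(BJ)/def2-SVP to ωB97M-V/def2-TZVP, -7.5 kcal/mol is the shift of the methyl member's reaction energy and -8.0 kcal/mol that of the methoxy member's; that takes the difference from +2.6 kcal/mol to +2.1 kcal/mol: a change of 0.5 kcal/mol.

For this class the count runs over 1,131 pairs, which draw on 621 reactions: a pair's difference changes by a median of 0.5 kcal/mol, against 7.4 kcal/mol for a reaction energy alone, both as sizes; in eight pairs out of ten the change is 1.1 kcal/mol or less; a lower member is named at B3LYP-D3(BJ)/def2-SVP in 879 pairs; at ωB97M-V/def2-TZVP that member stays lower in 798, gives way in none, and the call is too close in 81; that count includes this pair.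

Given a further pair from this class, estimate the difference at ωB97M-V/def2-TZVP by the one at B3LYP-D3(BJ)/def2-SVP; eight times out of ten the two lie within 1.1 kcal/mol; of the 879 ranked pairs the ranking survives in 798; for a single reaction energy the median shift is 7.4 kcal/mol, two times the difference's 0.5 kcal/mol or more; the accuracy of either level is not what these counts test.

In this pair the difference changes by 0.5 kcal/mol, within the rule's 1.1 kcal/mol; at B3LYP-D3(BJ)/def2-SVP as at ωB97M-V/def2-TZVP, the lower reaction energy belongs to the methyl member.

How often such an estimate holds was counted on some computed cases of the class; for further cases it may hold less often.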